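Notes to self on the nitroso cycloaddition. What the forecaster could see: the two drawn reactants, the drawn product, the list of bonds that change, and the level and medium asked for. What it could not see: any energy, length or bond order from the calculation.

The structures come before anything else. The reaction is `C[C:7]([CH:3]=[CH2:9])=[CH2:2].C[N:1]=[O:6]>>C[C:7]1=[CH:3][CH2:9][O:6][N:1](C)[CH2:2]1`, and partner A is `[CH2:9]=[CH:3][C:7](=[CH2:2])C`, which bears C2, C3, C7 and C9, and partner B is `C[N:1]=[O:6]`, which bears N1 and O6. Two bonds form, C2-N1 and C9-O6, and with them a six-membered ring closes that holds oxygen and nitrogen side by side. C2-C7 drops to a single bond. C3-C9 drops to a single bond. C7-C3 rises to a double bond. N1-O6 drops to a single bond. The methyl group of partner A stands on C7, next to C2; the methyl group of partner B stands on N1. At the saddle point the reacting atoms make a ring of six, and the arrangement is exo.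

Now the forecast, retold briefly. The forecaster reasoned that the pi bond between nitrogen and oxygen was weak and low-lying, so it expected a very reactive partner and a barrier below that of an all-carbon analogue. It thought that the loss of entropy on bringing two molecules together should still add to the free energy of activation. The forecaster argued that the methyl group on C7 would push electron density toward C2 and steer that carbon to nitrogen. It expected the bond to nitrogen to develop ahead of the bond to oxygen, which should still be the longer one at the saddle point. The forecaster concluded that a reactive partner and an exothermic ring closure should put the transition state early, with both new bonds expected to be a good way from their final lengths.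

On to the computed geometry, one bond at a time. The optimised saddle point has a C2-N1 distance of 1.94 Å at the transition state, against a C2-N1 distance of 1.45 Å at the product end of the path. For that contact, the blind forecast of 2.05 Å for C2-N1 at the transition state came out 0.11 Å too long, which counts as a hit. The other new bond shows a C9-O6 distance of 2.29 Å, and it ends as a C9-O6 distance of 1.42 Å at the product end of the path. The blind forecast of 2.35 Å for C9-O6 at the transition state came out 0.06 Å too long, which counts as a hit.

How far have the bonds come? A convention to remember: by bond order is meant the Wiberg bond order in the IAO basis, by charge the IAO charge, at B3LYP-D3(BJ)/def2-SVP. In the calculation C2-N1 has made 49% of its change in bond order at the transition state, and C9-O6 has made 28% of its change in bond order. For the pair, on average the two forming bonds stand at 38% of their change in bond order. Where the saddle point sits on the path: the blind forecast that the transition state would be early holds: this is an early transition state.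

What does reaching that geometry cost? The convention for energies: unless something else is named, an energy here is a free energy (harmonic, 1 M) at ωB97M-V/def2-TZVP on geometries from B3LYP-D3(BJ)/def2-SVP in the gas phase, and a barrier is counted from the separated molecules. Split into the two partners, the 22.1 kcal/mol of electronic energy to distort partner A, the 3.2 kcal/mol of electronic energy to distort partner B and the electronic interaction energy of -13.5 kcal/mol between them add up to the barrier of 11.8 kcal/mol in electronic energy above the separated molecules at B3LYP-D3(BJ)/def2-SVP in the gas phase. Worth keeping in mind that the electronic distortion energy of partner A at B3LYP-D3(BJ)/def2-SVP in the gas phase, 22.1 kcal/mol, is larger than that of partner B, 3.2 kcal/mol. The ring closure itself comes with a -18.9 kcal/mol reaction energy in free energy (harmonic, 1 M) between the separate, relaxed molecules of the two sides at ωB97M-V/def2-TZVP//B3LYP-D3(BJ)/def2-SVP in the gas phase. For the climb, the calculation finds a barrier of 34.5 kcal/mol in free energy (harmonic, 1 M) above the separated molecules at ωB97M-V/def2-TZVP//B3LYP-D3(BJ)/def2-SVP in the gas phase. On the height of the climb, the blind forecast of 18.0 kcal/mol for the barrier in free energy (harmonic, 1 M) above the separated molecules at ωB97M-V/def2-TZVP//B3LYP-D3(BJ)/def2-SVP in the gas phase came out 16.5 kcal/mol too low.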